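Read `[H]/[N:6]=[CH:9]/[C:5](C)=[CH:10]\[OH:1].C=[CH:8]O>>C=[C:8](O)[CH:10]([OH:1])/[C:5](C)=[CH:9]\[NH2:6]` and name the bonds to be made and broken: C10-C8 and N6-H8 form, C8-H8 breaks. In this step, as in every member of its class, a carbon-carbon bond forms, a hydrogen-nitrogen bond forms, a carbon-hydrogen bond breaks, a carbon-carbon single bond becomes a double bond, a carbon-carbon double bond becomes a single bond and a carbon-nitrogen double bond becomes a single bond; the members are steps that start from two molecules, all from a public data set and recomputed here. In the steps of one class the same bonds change and the same ones share an atom; the members have at most 9 non-hydrogen atoms.

What are the two molecules? The one with the nitrogen is an open chain: N6 carries one hydrogen and a double bond to C9, C9 is joined by a single bond to C5, and C5 has a double bond to C10. C5 bears a methyl group, C9 bears a hydrogen, and C10 bears a hydrogen and the hydroxyl oxygen O1. The partner is vinyl alcohol, whose C8 bears a hydroxyl group, the hydrogen H8 and a double bond to a methylene end. Which atom takes up H8? N6 does, and C8 is bonded to C10 in its place. Along the chain, N6-C9 drops to a single bond, C5-C9 rises to a double bond and C10-C5 drops to a single bond. At the saddle point, six of the seven named atoms form a ring and the other one lies outside it. What is new in the product? C10 now bears C8, O1 and a hydrogen, and N6 is an amino nitrogen with two hydrogens, the former H8 among them.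

The two barriers told here count from the separated molecules; in this class two molecules meet at the saddle point; all at B3LYP-D3(BJ)/def2-SVP, geometries and harmonic frequencies too, as ideal gases at 298.15 K and 1 atm each. To reach a free energy of activation the electronic barrier is corrected for zero-point energy, for thermal enthalpy and, through minus the temperature times its change, for entropy. +10.4 kcal/mol: that is the correction of this step, whose barrier is 49.3 kcal/mol in electronic energy and 59.7 kcal/mol in free energy. +12.5 kcal/mol is the entropy term by itself: where two molecules moved and turned freely, one unit does so at the saddle point, and the rest has become vibration. In the 48 steps counted for this class the median correction is +10.1 kcal/mol, four in five from +8.0 kcal/mol to +11.2 kcal/mol; this step's correction lies inside that range. An estimate for a further step of the class: its electronic barrier and 10.1 kcal/mol on top, give or take 2.1 kcal/mol; at least four counted steps in five bear that out. Tried on this step: 49.3 kcal/mol and 10.1 kcal/mol add up to 59.4 kcal/mol; the calculation gives 59.7 kcal/mol: 0.3 kcal/mol off, inside the margin.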